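What sits on the labelled carbons of the reactant `C[C:4](C(=[OH+])/[CH:6]=[CH:9]/F)=[CH2:7]`, and what does the product `C[C+:4]1C(O)=[CH:6][C@H:9](F)[CH2:7]1` make of them? C4 carries a methyl group and is joined by a double bond to C7, a methylene end with no other substituent. C9 carries one fluorine atom and one hydrogen, and a double bond joins it to C6, which carries one hydrogen.

What links these two double bonds? One unlabelled carbon stands between C4 and C6. It bears the only oxygen of the molecule, drawn doubly bonded to that carbon and protonated, and this oxygen holds the formal positive charge of the reactant. Both C4 and C6 therefore stand next to the carbon bearing oxygen. The five carbons of the chain run C7, C4, the carbon bearing oxygen, C6, C9, with C7 and C9 at its two ends.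

As drawn, from left to right, this step is a Nazarov cyclisation.

Which bonds change between the labelled atoms? C7-C9 forms, and this new bond joins the two ends of the chain. C7-C4 drops to a single bond. C6-C9 drops to a single bond.

What does the product look like as drawn? It holds a five-membered ring of carbon atoms. Going round it, the members are C4, the carbon bearing oxygen, C6, C9 and C7. The formal positive charge now stands on C4, which still carries its methyl group and has three carbon neighbours. The oxygen is drawn as a hydroxyl group, on a carbon that has a double bond to C6.

What do the two atoms of the new bond carry in the product? C7 is a ring methylene with two hydrogens, bonded to C4 and C9. C9 carries the fluorine atom and one hydrogen, is bonded to C6 and C7, and is drawn as a stereocentre.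

At B3LYP-D3(BJ)/def2-SVP in the gas phase: electronic energies, counted from the minimum at the reactant end of the path; a bond's progress is the share made of its change in Wiberg bond order between the path's two ends. The barrier comes to 14.6 kcal/mol, the reaction energy to -2.7 kcal/mol. The saddle point has C7-C9 at 2.11 Å (bond order 0.41).

At the saddle point the forming bond has come 41% of its way; its class, 134 steps computed alike, has a median of 40%, with eight of ten from 33% to 50%: this step lies inside that span. Cut in two at their median reaction energy, -5.8 kcal/mol, these steps part so: the half with the lower reaction energies has its saddle points at a median of 36%, the other half at 46%: in this class the bonds have come less far at the saddle points of the steps with the lower reaction energies; this step is of the half with the higher reaction energies. Its class beside two others computed alike, in the order of their median reaction energies; each gives that median and the median of how far the bonds have come at the saddle points: 143 steps of the kind a reduction of a carbonyl group by a borane (hydride from boron to carbon): -41.0 kcal/mol, 31%; 56 steps of the kind a 1,3-dipolar cycloaddition of a nitrile sulfide to a carbonyl group: -23.5 kcal/mol, 32%; this step's own class, 134 steps: -5.8 kcal/mol, 40%. On a next step of this step's class allow for 10 points to either side of the class's median: eight of ten or more of its steps lie within that; less far the lower that next step's reaction energy. At the more reliable ωB97M-V/def2-TZVP the median reaction energy for the 1,3-dipolar cycloaddition of a nitrile sulfide to a carbonyl group would be about -36 kcal/mol in place of -23.5 kcal/mol.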